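Which bonds have to be made and which lose order when `COC(=O)[N-:2]/[N+:3](C)=[N:5]/C.Cl[C:1]#[CH:4]>>COC(=O)[N:2]1[N:3](C)[N:5](C)[C:1](Cl)=[CH:4]1` runs from left to right, and how high is the barrier of this step? As drawn, from left to right, this step is a 1,3-dipolar cycloaddition of an azimine to an alkyne.

The bonds to be made are N5-C1 and N2-C4; neither stands in the reactants as drawn. In the same step N5-N3 drops to a single bond, and C1-C4 drops from a triple to a double bond. No bond breaks: every atom keeps the neighbours that it has in the reactants.

The azimine `C/[N:5]=[N+:3](\C)[N-:2]C(=O)OC` is an open chain of three nitrogen atoms. Its end atom N2 carries a methoxycarbonyl group, with the carbonyl carbon bonded directly to N2, and a formal negative charge. The middle atom N3 carries a methyl group and a formal positive charge; it is joined to N2 by a single bond and to N5 by a double bond. The other end atom, N5, carries a methyl group.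

The alkyne `[CH:4]#[C:1]Cl` has two carbon atoms joined by the triple bond: C1 carries chlorine and C4 carries hydrogen. The labels pair the ends of the two molecules: N5 with the chlorine-bearing C1, and N2 with the hydrogen-bearing C4.

The product `COC(=O)[N:2]1[CH:4]=[C:1](Cl)[N:5](C)[N:3]1C` is a five-membered ring of N2, N3, N5, C1 and C4, closed by the two new bonds. It has a double bond between C1 and C4 and carries no formal charges; N2 bears the methoxycarbonyl group, N3 and N5 each bear a methyl group, C1 bears chlorine and C4 bears hydrogen.

Both barriers count from the separated molecules, at B3LYP-D3(BJ)/def2-SVP in the gas phase, with geometries and harmonic frequencies of that level; in this class two molecules meet at the saddle point. Added here is the change in zero-point energy, the energy that a molecule's vibrations keep even at absolute zero. This reaction's barrier: 5.6 kcal/mol in electronic energy, 6.6 kcal/mol with zero-point energy; the correction is +1.0 kcal/mol. Over 338 counted reactions of the class: a median of +1.0 kcal/mol, +0.7 kcal/mol to +1.3 kcal/mol for four in five. Among these reactions a correction of +1.0 kcal/mol brought the electronic barrier to the one with zero-point energy, within a margin of 0.3 kcal/mol, in at least four cases in five. 5.6 kcal/mol plus 1.0 kcal/mol makes 6.6 kcal/mol; computed: 6.6 kcal/mol; the gap, 0.0 kcal/mol, lies inside the margin.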